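`C=[N:4]/C(N)=[CH:3]\[CH:9](C)C`

Four atoms make up the ring in which the bonds change at the saddle point: C9, C3, the unlabelled carbon that carries the amino group, and N4. The starting structure is `C=[N:4]/C(N)=[CH:3]\[CH:9](C)C`. There C9, the carbon that bears two methyl groups, is attached to C3, and C3 is doubly bonded to the amino-bearing carbon, which in turn holds N4. N4 carries a terminal methylene group through a double bond. In the product, `[H]/[C-:3]=C(\N)[N+:4](=C)[CH:9](C)C`, C9 stands on N4. The bond C9-N4 forms and the bond C9-C3 breaks. As drawn, N4 now has a formal positive charge and C3 a formal negative one, with a single hydrogen left on C3. The whole change reads `C=[N:4]/C(N)=[CH:3]\[CH:9](C)C>>[H]/[C-:3]=C(\N)[N+:4](=C)[CH:9](C)C`.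

What has to be known before any number can be trusted? To begin with, where the geometries come from. The saddle point and the minima on both sides of it were optimised at B3LYP-D3(BJ)/def2-SVP in the gas phase; the other two levels are single points on those structures. As a convention, energies are given in electronic energy at B3LYP-D3(BJ)/def2-SVP in the gas phase, unless something else is named, and a barrier is counted from the minimum at the reactant end of the path.

Two questions are then open. How much does the barrier of this migration move when the level is changed? And which way does it move?

Take the levels one after another, beginning with the shifts. The calculation finds that going from B3LYP-D3(BJ)/def2-SVP to M06-2X/def2-TZVP//B3LYP-D3(BJ)/def2-SVP, in electronic energy in the gas phase, raises the barrier, counted from the minimum at the reactant end of the path, by 5.6 kcal/mol. For the remaining level, going from B3LYP-D3(BJ)/def2-SVP to ωB97M-V/def2-TZVP//B3LYP-D3(BJ)/def2-SVP, in electronic energy in the gas phase, raises the barrier, counted from the minimum at the reactant end of the path, by 4.7 kcal/mol.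

A shift says nothing until the heights themselves are named. How high is the saddle point above the reactant minimum at each level? In the same order of levels, on the geometries optimised at B3LYP-D3(BJ)/def2-SVP, the saddle point's and those of the minima on both sides, the barrier in electronic energy above the minimum at the reactant end of the path in the gas phase comes to 102.5 kcal/mol at B3LYP-D3(BJ)/def2-SVP, 108.1 kcal/mol at M06-2X/def2-TZVP and 107.1 kcal/mol at ωB97M-V/def2-TZVP.

One question is left: what does the step cost between its two ends? The geometry's own level yields a reaction energy in electronic energy between the minima at the two ends of the path at B3LYP-D3(BJ)/def2-SVP in the gas phase that comes to 67.6 kcal/mol. The next single point brings a reaction energy in electronic energy between the minima at the two ends of the path at M06-2X/def2-TZVP//B3LYP-D3(BJ)/def2-SVP in the gas phase that comes to 67.9 kcal/mol. The third level leaves a reaction energy in electronic energy between the minima at the two ends of the path at ωB97M-V/def2-TZVP//B3LYP-D3(BJ)/def2-SVP in the gas phase that comes to 68.2 kcal/mol.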